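We begin at the far end of `[H]/N=C(/N)N/N=[CH:5]/[c:8]1n2ccsc2[n:2][c:4]1-[c:1]1[c:3](O)ccc(O)[cH:7]1`, molecule A, where a carbon carries three nitrogens. We walk from that carbon along a nitrogen-nitrogen link to the carbon bearing H5, which is doubly bonded to nitrogen and singly bonded to C8. C8 sits in a five-membered aromatic ring with N2 and C4, and that ring shares a bond with a second five-membered ring holding sulfur. From C4 we step across to C1, a carbon of a benzene ring carrying hydroxy groups.

We then take `COc1ccc(/C=[CH:11]/[c:10]2cc(OC)c[c:17]([O:9]C)[c:14]2-[c:12]2[o:15]c3cc(C)ccc3c(=O)[c:16]2[OH:13])cc1`, molecule B, and walk it the same way. We start at the methoxy group on the distant benzene ring and cross the alkene to the carbon bearing H11, which is bonded to C10. C10 belongs to a second benzene ring, and its neighbour C14 holds the bond to C12. C12 lies in a six-membered ring with O15, C16 and a ketone carbon, and that ring is fused to a benzene ring bearing a methyl group.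

Each shows the passage of two linked aromatic rings through one plane. At both axes a benzene ring meets a heterocycle; the heterocycle is five-membered in molecule A and six-membered in molecule B.

Energies and geometries were taken from OrbMol v2 (a neural network potential). We take molecule A first and label its surroundings on the board.

Next to the axis of molecule A, N2 is bare, C8 bears an alkene or imine carbon, C7 bears a hydrogen and C3 bears a hydroxy group. Going through the plane brings C8 of molecule A past C7 and N2 past C3. At the transition state the twist about C4-C1 of molecule A comes to 4°; it is about 35° at the start and about 35° at the end. At the saddle point, where C8 of molecule A meets C7, H5···H7 is down to 1.81 Å.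

Now we turn to molecule B and label it in the same order.

Of the four atoms beside the axis of molecule B, C10 bears an alkene or imine carbon, C17 bears a methoxy group, C16 bears a hydroxy group and O15 is bare. In the flat form of molecule B C10 lines up with O15, and C17 with C16. The twist of one ring against the other of molecule B goes from about 60° at the start to 2° in the transition structure and to about 70° at the end. At the saddle point the torsion C10-C14-C12-C16 of molecule B comes to 176°. We now mark the contacts on both edges of the ring pair. At the transition state, where C10 of molecule B meets O15, H11···O15 is down to 2.33 Å. Where C17 of molecule B passes C16, O9···O13 closes to 2.46 Å in the transition state. Next we look at the atoms around the axis itself. At the transition state C14-C12 of molecule B comes to 1.50 Å; it is 1.47 Å at the start and 1.47 Å at the end. The angle C14-C12-C16 of molecule B moves from 125° through 136° at the transition state to 125°.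

With the geometry on the board, we ask what each passage costs.

Energies are gas-phase electronic energy, measured from the starting form. We read a barrier of 2.9 kcal/mol for molecule A and a 14.2 kcal/mol barrier for molecule B. A single starting conformer stands behind each barrier. We next compare the ends of each turn. End minus start of molecule A is 0.3 kcal/mol, too little to call one the lower. The end of molecule B lies at 0.6 kcal/mol against the start, which counts as level. A single way over the top was found per molecule, and others may exist. We now set the climbs side by side and write one line beneath them. Molecule A passes over a barrier 11.3 kcal/mol lower than that of molecule B. We keep both drawings in view as we read that line. These molecules differ in more than the groups next to the axis. Finally, we note the level of theory behind our energies. The potential approximates ωB97M-V in def2-TZVPD.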